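The bonds to be made in `[N-:6]=[N+:2]=[O:9].CC(C)(C)O[C:3](C)=[CH2:7]>>CC(C)(C)O[C@:3]1(C)[N:6]=[N:2][O:9][CH2:7]1` are O9-C7 and N6-C3, while O9-N2 and C7-C3 each drop to a single bond. The step drawn here, read from left to right, is a 1,3-dipolar cycloaddition of nitrous oxide to an alkene. The left side holds two molecules. Nitrous oxide, `[N-:6]=[N+:2]=[O:9]`, is an open chain of three atoms with N2 in the middle. N2 carries the formal positive charge, N6 at one end carries the formal negative charge, and O9 at the other end is formally uncharged. The alkene, `CC(C)(C)O[C:3](C)=[CH2:7]`, has its double bond between C3 and C7. C7 is a terminal methylene end with two hydrogens and no other substituent, whereas C3 carries a methyl group and the oxygen of a tert-butoxy group. The right side holds one neutral molecule, `CC(C)(C)O[C@:3]1(C)[N:6]=[N:2][O:9][CH2:7]1`. Its ring of five atoms runs from C3 to N6, on to N2 and O9, then to C7 and back to C3, so two carbons, two nitrogens and one oxygen make up the ring. C3 now bears four different groups: ring atoms N6 and C7, the methyl group and the tert-butoxy oxygen. The product as drawn has a defined configuration at this centre. Electronic energies in the gas phase are used throughout; a reaction energy is the difference between the separate, relaxed molecules of the two sides; the two levels differ in how the energy is computed, not in the structures: the geometries are those of B3LYP-D3(BJ)/def2-SVP. This step's reaction energy is -7.0 kcal/mol at M06-2X/def2-TZVP and -9.1 kcal/mol at ωB97M-V/def2-TZVP: the reaction energy shifts by -2.1 kcal/mol. For this class (152 counted steps), the shift has a median of -2.5 kcal/mol, eight of ten from -3.0 kcal/mol to -1.8 kcal/mol; among those counted, this step lies inside that span. For a further step in this class, take 2.5 kcal/mol off its reaction energy at M06-2X/def2-TZVP to estimate the one at ωB97M-V/def2-TZVP, allowing 0.7 kcal/mol, as far as that span reaches from the median; such a margin covers the move from one level to the other and says nothing of the error left at the second. Worked on this step, -7.0 kcal/mol less 2.5 kcal/mol makes -9.5 kcal/mol; the calculation at ωB97M-V/def2-TZVP has -9.1 kcal/mol; the difference, 0.4 kcal/mol, is inside the margin.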